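`CN1[CH2:3][C:7](c2cccc(Cl)c2)=[C:5](C)[CH2:4]1`

I start with the ring as drawn. C4 and C3 each carry the hydrogens that matter, H4 on C4 and H3 on C3. Both carbons are bonded to the ring nitrogen, and that nitrogen bears a methyl group. C3 is joined to C7, and C7 bears the chlorophenyl group. C4 is joined to C5, and C5 bears a methyl group. C5 and C7 share the double bond.

The step as drawn is `CN1[CH2:3][C:7](c2cccc(Cl)c2)=[C:5](C)[CH2:4]1>>Cn1[cH:3][c:7](-c2cccc(Cl)c2)[c:5](C)[cH:4]1.[H][H]`.

The step drawn here, read from left to right, is a loss of dihydrogen from a five-membered ring (a 1,4-elimination across the ring).

I list the changes. H3-C3 breaks, C4-H4 breaks, and H3-H4 forms. In the product ring, C3-C7 and C5-C4 gain double-bond character, and C7-C5 drops to a single bond.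

What would one expect from these structures? The forecaster reasoned that H3-C3 and C4-H4 must stretch at once while H3-H4 is only partly formed at the saddle point. That should make the climb expensive. The forecaster thought that the nitrogen lone pair would help a little, and it thought the same of the methyl and chlorophenyl groups. The forecaster argued that the new ring would repay the broken bonds only in part. The step should therefore end uphill.

Now I need an energy. Energies are given in electronic energy at ωB97M-V/def2-TZVP//B3LYP-D3(BJ)/def2-SVP in the gas phase, unless something else is named, and a barrier is counted from the reactant at its lowest located minimum. I commit to this count, and the calculation gives a barrier in electronic energy above the reactant at its lowest located minimum at ωB97M-V/def2-TZVP//B3LYP-D3(BJ)/def2-SVP in the gas phase that comes to 48.1 kcal/mol. The blind forecast of 46.0 kcal/mol for the barrier in electronic energy above the reactant at its lowest located minimum at ωB97M-V/def2-TZVP//B3LYP-D3(BJ)/def2-SVP in the gas phase was 2.1 kcal/mol too low.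

Where does the count start? The minimum at the reactant end of the path is a starting point of its own. I switch to it and get a barrier in electronic energy above the minimum at the reactant end of the path at ωB97M-V/def2-TZVP//B3LYP-D3(BJ)/def2-SVP in the gas phase that comes to 48.0 kcal/mol.

Next I keep the geometries and change the method. On the geometries optimised at B3LYP-D3(BJ)/def2-SVP, the saddle point's and those of the minima on both sides, the barrier in electronic energy above the reactant at its lowest located minimum in the gas phase comes to 45.6 kcal/mol at B3LYP-D3(BJ)/def2-SVP, 49.9 kcal/mol at B3LYP/6-31G(d), 49.0 kcal/mol at ωB97X-D/def2-SVP, 49.4 kcal/mol at ωB97X-D/def2-TZVP and 48.1 kcal/mol at ωB97M-V/def2-TZVP.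

I measure each method against the geometry's own. Going from B3LYP-D3(BJ)/def2-SVP to B3LYP/6-31G(d)//B3LYP-D3(BJ)/def2-SVP, in electronic energy in the gas phase, raises the barrier, counted from the reactant at its lowest located minimum, by 4.3 kcal/mol. Next, going from B3LYP-D3(BJ)/def2-SVP to ωB97X-D/def2-SVP//B3LYP-D3(BJ)/def2-SVP, in electronic energy in the gas phase, raises the barrier, counted from the reactant at its lowest located minimum, by 3.4 kcal/mol. Then, going from B3LYP-D3(BJ)/def2-SVP to ωB97X-D/def2-TZVP//B3LYP-D3(BJ)/def2-SVP, in electronic energy in the gas phase, raises the barrier, counted from the reactant at its lowest located minimum, by 3.8 kcal/mol.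

Now I go to where the step leads. I find a 6.2 kcal/mol reaction energy in electronic energy between the minima at the two ends of the path at ωB97M-V/def2-TZVP//B3LYP-D3(BJ)/def2-SVP in the gas phase. The geometry's own method gives a 4.3 kcal/mol reaction energy in electronic energy between the minima at the two ends of the path at B3LYP-D3(BJ)/def2-SVP in the gas phase. The calculation also has a 7.9 kcal/mol reaction energy in electronic energy between the separate, relaxed molecules of the two sides at ωB97M-V/def2-TZVP//B3LYP-D3(BJ)/def2-SVP in the gas phase. The blind forecast of 8.0 kcal/mol for the reaction energy in electronic energy between the separate, relaxed molecules of the two sides at ωB97M-V/def2-TZVP//B3LYP-D3(BJ)/def2-SVP in the gas phase was 0.1 kcal/mol too high, which counts as a hit.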